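Bonds to make and break in `C1CCC([C:5]2=[CH:6][CH:4]=[CH:3][CH2:7][S:1]2)C1>>C1CCC([C:5](=[S:1])/[CH:6]=[CH:4]\[CH:3]=[CH2:7])C1`, by label: S1-C7 breaks, and that is the one bond drawn as gone, while the rest of the work is a reshuffling of double bonds along the atoms between S1 and C7.

The step drawn here, read from left to right, is a six-electron ring opening of a 2H-thiopyran, in which the bond from sulfur to the saturated ring carbon breaks, to an open-chain thiocarbonyl compound with a cis middle double bond.

Left side first, for my own reference. The ring has six atoms: S1, C5, C6, C4, C3 and C7, with sulfur as the one heteroatom. Its two double bonds are C5-C6 and C3-C4, linked through the single bond C4-C6. C7 is the saturated ring carbon, a methylene group bonded to S1.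

Right side: the sulfur ring is gone, and what remains is a chain of five carbons running C5, C6, C4, C3, C7, with S1 doubly bonded at the C5 end. Its three double bonds are S1-C5, C4-C6 and C3-C7.

Bond by bond now. S1-C7 is lost, and no pair of atoms apart on the left is joined on the right. S1-C5 rises to a double bond, giving the thiocarbonyl group. C4-C6 rises to a double bond, the cis one in the middle of the chain. C3-C7 rises to a double bond, which makes C7 a methylene end. C3-C4 drops to a single bond, and C5-C6 drops to a single bond too.

Substituents, on both sides: C5 bears the cyclopentyl group, C6, C4 and C3 bear one hydrogen each, and C7 bears two hydrogens.

Both reaction energies are differences between the reactant and the product, each at its lowest located minimum, product side less reactant side; the class is one in which one molecule becomes another; everything here is at B3LYP-D3(BJ)/def2-SVP in the gas phase, the geometries and harmonic frequencies too. This step's reaction energy is 15.6 kcal/mol in electronic energy and 14.8 kcal/mol with zero-point energy: a correction of -0.8 kcal/mol. With the count of molecules unchanged no vibration is won from free motion or lost to it; each vibration holds zero-point energy even at absolute zero, and the correction comes from how stiff the vibrations are on either side. Leaving the class aside and counting all 14,077 computed steps in which one molecule becomes another, none larger than 26 non-hydrogen atoms, the correction has a median of 0.0 kcal/mol, and four in five lie between -0.9 kcal/mol and +1.8 kcal/mol; where no class is known, nothing is added to the electronic reaction energy; keep a margin of 1.8 kcal/mol. Among 290 counted steps of this class the median correction is -1.0 kcal/mol; -1.2 kcal/mol to -0.8 kcal/mol holds four in five; this step's own correction lies at the upper end of that range. The class's rule gives a further step's reaction energy with zero-point energy as its electronic reaction energy less 1.0 kcal/mol, give or take 0.2 kcal/mol, as far as that range reaches from the median; neither margin says how accurate a reaction energy is at this level: each measures the spread of the correction. This step by the coarser rule: 15.6 kcal/mol unchanged, against 14.8 kcal/mol from the calculation, a gap of 0.8 kcal/mol, inside that rule's margin of 1.8 kcal/mol. Worked with the class's median, 15.6 kcal/mol less 1.0 kcal/mol comes to 14.6 kcal/mol, 0.2 kcal/mol from the computed 14.8 kcal/mol, inside the class's margin of 0.2 kcal/mol; the nearer estimate is the class's.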